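In `CCC=[C:1]=[O:5].O=[C:6]=[CH:2]F>>CC/C=[C:1]1\[O:5][C:6](=O)[C@@H:2]1F`, the groups at the reacting atoms can be read straight off the drawing. C2 bears a fluorine atom and a hydrogen atom, and it is doubly bonded to C6. C6 carries, besides C2, an oxygen atom that has no label in the drawing and is doubly bonded to it. C1 bears no group of its own: its two double bonds run to O5 and to a carbon that holds one hydrogen atom and an ethyl group. The ethyl group therefore stands one carbon removed from C1, whereas the fluorine atom stands directly on C2. O5 is the end atom of its molecule, attached to C1 alone. Both reactants are ketenes: `CCC=C=O` has the ethyl group, and `O=C=CF` has the fluorine atom.

As drawn, from left to right, this step is a [2+2] cycloaddition of two ketenes to a 4-alkylidene beta-lactone (the diketene type).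

The product `CC/C=[C:1]1\[O:5][C:6](=O)[C@@H:2]1F` holds a four-membered ring, and going round it one meets C1, O5, C6 and C2. Two bonds form between the partners. C2-C1 is a new bond from the fluorine-bearing carbon to the central carbon of the other ketene. C6-O5 is a new bond from the central carbon of the fluorine-bearing ketene to the oxygen atom of the other. These two new bonds share no atom and stand opposite each other in the drawn ring. The remaining two ring edges come from double bonds of the reactants: C2-C6 drops to a single bond, and C1-O5 drops to a single bond. Each ketene thus gives up one of its two double bonds and keeps the other. The double bond from C1 to the ethyl-bearing carbon now stands outside the ring, and the double bond from C6 to the unlabelled oxygen atom is now the ring carbonyl group. O5 ends as the ring oxygen atom, with C1 and C6 as its neighbours. C2 ends with four different neighbours, namely fluorine, hydrogen, C1 and C6, and the product is drawn with one configuration at that centre and one geometry at the double bond outside the ring.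

How far a bond has come means the share that it has made of its change in Wiberg bond order between the path's two ends; energies are electronic, at B3LYP-D3(BJ)/def2-SVP, in the gas phase, counted from the complex of the two partners. 16.9 kcal/mol is the barrier, -36.1 kcal/mol the reaction energy. The saddle point has C2-C1 at 1.86 Å (bond order 0.46) and C6-O5 at 2.55 Å (bond order 0.11). The 251 steps of its class, computed alike, have a median of 33% for how far the two forming bonds have come at the saddle point, and eight of ten lie between 26% and 44%; here it is 29% on the mean: this step lies inside that span. Cut in two at their median reaction energy, -30.8 kcal/mol, these steps part so: the more downhill half has its saddle points at a median of 28%, the other half at 39%: in this class the bonds have come less far at the saddle points of the more downhill steps; this step is of the more downhill half. Beside two other classes computed alike, from the most downhill on, each with its median reaction energy and the median of how far the bonds have come at its saddle points: a 1,3-dipolar cycloaddition of an azomethine ylide to an alkene, 258 steps: -43.0 kcal/mol, 27%; this step's class, 251 steps: -30.8 kcal/mol, 33%; a [1,7]-sigmatropic hydrogen shift, 67 steps: -3.7 kcal/mol, 49%. Of every 100 steps of this step's class 97 have the bond in C2-C1's place further along at the saddle point, 0 the one in C6-O5's place, and in 3 the two are level or no call can be made; in this step C2-C1 is the further along. A next step of this step's class has 11 points to allow for around the class's median: eight of ten or more of its steps keep within that; less far the more downhill that next step is.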